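How high is the barrier of this step, and from where do we count it?

Start with the groups in the drawing: `Cl/[CH:1]=[C:11](c1ccccc1)/[CH:7]=[CH:9]\[CH:3]=[CH:8]/[CH3:4]>>Cl[CH2:1]/[C:11](c1ccccc1)=[CH:7]\[CH:9]=[CH:3]/[CH:8]=[CH2:4]`. C1 carries the chlorine and is bonded to C11, which carries the phenyl group. From C11 the chain runs through C7, C9, C3 and C8 to C4, a methyl carbon that holds H4. In the product the former H4 sits on C1: the H4-C1 bond forms and the H4-C4 bond breaks. Along the chain, C4-C8, C3-C9 and C7-C11 rise to a double bond, and C8-C3, C9-C7 and C11-C1 drop to a single bond.

As drawn, from left to right, this step is a [1,7]-sigmatropic hydrogen shift.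

Before any number, let us follow what one might expect from these structures. The forecaster reasoned that the chain must coil until the methyl hydrogen can reach C1. The forecaster judged that such a shift would cost more than a simple rotation and less than a bond homolysis. For the two ends of the step, the forecaster mistakenly expected the new terminal methylene to mean less alkyl substitution on the double bonds, which in fact gain a chloromethyl group on C11 as they lose the methyl on C8. One would also expect the chlorine to lose a small stabilisation once it leaves the double bond. The forecaster concluded that the product should lie above the reactant.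

Now to your question. A single saddle point can be quoted by several numbers, all correct, and we will take them in turn.

Barriers are counted from the reactant at its lowest located minimum; unless something else is named they are given in electronic energy, in the gas phase, at ωB97M-V/def2-TZVP//B3LYP-D3(BJ)/def2-SVP.

On that footing the calculation arrives at a barrier in electronic energy above the reactant at its lowest located minimum at ωB97M-V/def2-TZVP//B3LYP-D3(BJ)/def2-SVP in the gas phase that comes to 28.9 kcal/mol. The blind forecast of 25.0 kcal/mol for the barrier in electronic energy above the reactant at its lowest located minimum at ωB97M-V/def2-TZVP//B3LYP-D3(BJ)/def2-SVP in the gas phase was 3.9 kcal/mol too low.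

Next, the starting point of the count. The path itself begins at a minimum of its own on the reactant side. Counted from there, the saddle point has a barrier in electronic energy above the minimum at the reactant end of the path at ωB97M-V/def2-TZVP//B3LYP-D3(BJ)/def2-SVP in the gas phase that comes to 26.0 kcal/mol.

Now keep the geometries and change the level. On the geometries optimised at B3LYP-D3(BJ)/def2-SVP, the saddle point's and those of the minima on both sides, the barrier in electronic energy above the reactant at its lowest located minimum in the gas phase comes to 22.8 kcal/mol at B3LYP-D3(BJ)/def2-SVP, 24.8 kcal/mol at B3LYP-D3(BJ)/def2-TZVP, 27.5 kcal/mol at M06-2X/def2-TZVP, 23.0 kcal/mol at PBE0-D3(BJ)/def2-TZVP and 28.9 kcal/mol at ωB97M-V/def2-TZVP. Take the shifts one at a time. Going from B3LYP-D3(BJ)/def2-SVP to B3LYP-D3(BJ)/def2-TZVP//B3LYP-D3(BJ)/def2-SVP, in electronic energy in the gas phase, raises the barrier, counted from the reactant at its lowest located minimum, by 2.0 kcal/mol. Next, going from B3LYP-D3(BJ)/def2-SVP to M06-2X/def2-TZVP//B3LYP-D3(BJ)/def2-SVP, in electronic energy in the gas phase, raises the barrier, counted from the reactant at its lowest located minimum, by 4.7 kcal/mol. Finally, going from B3LYP-D3(BJ)/def2-SVP to PBE0-D3(BJ)/def2-TZVP//B3LYP-D3(BJ)/def2-SVP, in electronic energy in the gas phase, moves the barrier, counted from the reactant at its lowest located minimum, by 0.2 kcal/mol, which counts as about the same.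

Last, let us see where the step leads. The path closes with a 1.5 kcal/mol reaction energy in electronic energy between the minima at the two ends of the path at ωB97M-V/def2-TZVP//B3LYP-D3(BJ)/def2-SVP in the gas phase. The optimisation gives a 1.6 kcal/mol reaction energy in electronic energy between the minima at the two ends of the path at B3LYP-D3(BJ)/def2-SVP in the gas phase. The step also shows a -1.5 kcal/mol reaction energy in electronic energy between the separate, relaxed molecules of the two sides at ωB97M-V/def2-TZVP//B3LYP-D3(BJ)/def2-SVP in the gas phase. The blind forecast of 3.0 kcal/mol for the reaction energy in electronic energy between the separate, relaxed molecules of the two sides at ωB97M-V/def2-TZVP//B3LYP-D3(BJ)/def2-SVP in the gas phase was 4.5 kcal/mol too high.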